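`COC(=O)[C:4]1=[CH:2][C@H:11]2[O:5][C:9](=O)[C@@H:6]1[C:8](C)=[CH:7]2`

The bonds to make and break sit at C6, C9, C11 and O5 of `COC(=O)[C:4]1=[CH:2][C@H:11]2[O:5][C:9](=O)[C@@H:6]1[C:8](C)=[CH:7]2>>COC(=O)[c:4]1[cH:2][cH:11][cH:7][c:8](C)[cH:6]1.O=[C:9]=[O:5]`. The step drawn here, read from left to right, is a retro-Diels-Alder loss of carbon dioxide from the bicyclic adduct of a 2-pyrone and an alkyne.

The reactant has two bridgehead carbons, C6 and C11, each bearing one hydrogen, and three bridges join them. One bridge is C4 and C2, joined by a double bond. C4 carries the methyl ester group and is bonded to C6, while C2 carries a hydrogen and is bonded to C11. Another bridge is C8 and C7, also joined by a double bond. C8 carries a methyl group and is bonded to C6, while C7 carries a hydrogen and is bonded to C11. The remaining bridge is the lactone link: O5 sits on C11 and is bonded to C9, which carries a carbonyl oxygen and is bonded to C6. The carbons C4, C2, C11, C7, C8 and C6 make up a six-membered ring, and O5 and C9 link C6 to C11 across it.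

Two single bonds break, C6-C9 and C11-O5, and these are the two links of the lactone bridge to the carbon ring. That bridge is lost as one molecule, `O=[C:9]=[O:5]`: C9 keeps its carbonyl oxygen and O5, and O5-C9 rises to a double bond. No bond forms between atoms that are unbonded in the reactant. On the ring, C6-C4, C6-C8, C2-C11 and C11-C7 are single bonds in the reactant and gain double-bond character, while C4-C2 and C8-C7 are its two drawn double bonds.

What is new in `COC(=O)[c:4]1[cH:2][cH:11][cH:7][c:8](C)[cH:6]1` is a benzene ring built from those six carbons. Its two substituents are the ester group on C4 and the methyl group on C8, and C6, with its hydrogen, stands between them.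

Counted from the reactant at its lowest located minimum; in this class one molecule passes through the saddle point; all at B3LYP-D3(BJ)/def2-SVP, geometries and harmonic frequencies too, as an ideal gas at 298.15 K and 1 atm. Added here are the changes in zero-point energy and thermal enthalpy and the entropy term, which is minus the temperature times the change in entropy. In electronic energy 14.7 kcal/mol, in free energy 12.7 kcal/mol: this reaction's correction comes to -2.0 kcal/mol. One molecule keeps its translation and nearly all its rotation: the entropy term alone comes to -0.4 kcal/mol. Over 163 counted reactions of the class: a median of -1.9 kcal/mol, -2.2 kcal/mol to -1.5 kcal/mol for four in five; here it lies inside that range. Among these reactions a correction of -1.9 kcal/mol brought the electronic barrier to the one in free energy, within a margin of 0.4 kcal/mol, in at least four cases in five. 14.7 kcal/mol less 1.9 kcal/mol leaves 12.8 kcal/mol; computed: 12.7 kcal/mol; the gap, 0.1 kcal/mol, lies inside the margin.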